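`c1(=O)c2ccn([C@H]3[C@@H](C[C@H](O3)CO)O)c2[n:2]c[nH]1.[CH3:6][Br:1]`

The bonds to name are N2-C6 and C6-Br1, and you read them off this reaction: `c1(=O)c2ccn([C@H]3[C@@H](C[C@H](O3)CO)O)c2[n:2]c[nH]1.[CH3:6][Br:1]>>[CH3:6][n+:2]1c[nH]c(=O)c2c1n(cc2)[C@@H]1O[C@H](CO)C[C@H]1O.[Br-:1]`. N2-C6 forms and C6-Br1 breaks. Those two are the only bonds that change. In kind, the step is an SN2 attack on an alkyl halide by a pyridine-type nitrogen.

What sits on the reacting atoms? C6 carries three hydrogens and Br1. N2 is a ring atom with no hydrogen on it, bonded to a ring carbon bearing one hydrogen and to a fusion carbon. That fusion carbon is also bonded to the nitrogen that carries the oxygen-containing ring. The substrate has two fused rings, one six-membered and one five-membered. In the product, N2 has a formal positive charge and Br1 is a bromide anion.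

So what do you want to ask? How long are the two bonds at the transition state? How much bonding do they retain there? Which partner gives up electrons? And how high is the barrier?

Take the lengths. In the reactant you have a C6-Br1 separation of 1.94 Å at the start of the path. The saddle point shows N2-C6 of length 1.94 Å and C6-Br1 at 2.50 Å at the saddle. In the product you find N2-C6 at 1.48 Å at the end of the path.

What about the bonding? Note that GFN2-xTB provided the Wiberg bond orders and the charges. The saddle point has an N2-C6 bond order of 0.38 in the transition structure and a C6-Br1 bond order of 0.55.

Which way does charge go? Between the partners, the substrate has given up charge at the saddle point, and the bromomethane has taken up charge at the transition state.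

Now the energy. Behind the energies and coordinates stands OrbMol v2, which is a neural network potential. For what comes next, barriers start from the separated molecules, in gas-phase electronic energy, save where noted. The calculation gives this step a 26.6 kcal/mol barrier. The barrier belongs to a single initial conformer. The potential stands in for ωB97M-V with def2-TZVPD.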